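A: The step as drawn: `C(Cn1cnnn1)Cc1cc(ccc1C#Cc1c[c:9]c(OC[CH:5]=[CH2:4])cc1Cl)C(O)=O>>c1(C(=O)O)ccc(c(CCCn2nnnc2)c1)C#Cc1c(cc2OC[C@@H:5]([c:9]2c1)[CH2:4])Cl`. C9 is a ring carbon with an open valence. One neighbour is a ring carbon bearing one hydrogen; the other is the ring carbon bearing the oxygen. That oxygen carries a methylene group, the methylene carries C5, and C5 is double-bonded to the terminal C4.

B: What else stands on that ring?

A: Chlorine stands para to C9 and the triple bond meta to it. The carboxylic acid and the tetrazole-bearing chain stand on the second ring, beyond the triple bond.

B: Which bonds change?

A: C5-C9 forms, at the inner carbon of the allyl group. C4-C5 falls to a single bond, and the open valence stands on C4 in the product.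

The reaction is a five-membered ring closure by an aryl radical on an allyl group.

B: How long are those two bonds at the transition state, and how far has the double bond stretched?

A: The calculation places C5-C9 at 2.31 Å at the transition state and C4-C5 at 1.34 Å at the saddle. Beside these it has a C4-C5 distance of 1.32 Å at the reactant end.

B: And the closed ring?

A: It carries a C5-C9 distance of 1.52 Å in the path's last minimum, with C4-C5 measuring 1.48 Å at the product end.

B: How large is the barrier, and where does the step end?

A: For the energies, the setting is this: gas-phase free energy (low modes after Grimme, 298 K, 1 atm) is meant, measured from the minimum at the start of the path. The neural network potential OrbMol v2 supplied the coordinates and energies. The ring closure has a barrier of 2.2 kcal/mol. It comes with a reaction energy of -35.1 kcal/mol from start to end of the path. The path started from one initial conformer. The potential was fitted to ωB97M-V in def2-TZVPD.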